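Bonds to make and break, by atom label, in this step: `CC(=O)OC[C:6]1=[CH:8][C@@H:7](C)[N:3]=[N:2][CH2:5]1>>CC(=O)OC[C:6](/[CH:8]=[CH:7]/C)=[CH2:5].[N:3]#[N:2]`. The step drawn here, read from left to right, is a retro-Diels-Alder loss of dinitrogen from a 3,6-dihydropyridazine to a diene. Keeping the atom map straight for later: the reactant, `CC(=O)OC[C:6]1=[CH:8][C@@H:7](C)[N:3]=[N:2][CH2:5]1`, is a six-membered ring of four carbons and two nitrogens, running C6, C8, C7, N3, N2, C5 and closing back onto C6. As drawn, the ring holds two double bonds, C8-C6 and N2-N3. The two nitrogens are each bonded to one saturated ring carbon: N3 to C7, N2 to C5. C7 is a stereocentre and carries a methyl group and one hydrogen. C5 is a methylene with two hydrogens. C8 carries one hydrogen. C6 carries no hydrogen; its substituent is a methylene bonded to the oxygen of an acetate ester, and nothing in that side chain changes in this step. Now the changes. C7-N3 breaks and C5-N2 breaks, which opens the ring at both nitrogens. Nothing forms between atoms that were unbonded in the reactant; every other change is one of bond order. N2-N3 rises to a triple bond, and the two nitrogens leave as dinitrogen, `N#N`. The carbon fragment is the open chain `[CH2:5]=[C:6](/[CH:8]=[CH:7]/C)COC(C)=O`: C7-C8 rises to a double bond, trans as drawn, C6-C5 rises to a double bond, and C8-C6 drops to a single bond between them. C5 is now a terminal methylene, and C7 is now an alkene carbon bearing its methyl group and one hydrogen. Both barriers are electronic energies in the gas phase, counted from the reactant at its lowest located minimum, on geometries from B3LYP-D3(BJ)/def2-SVP. 8.7 kcal/mol at B3LYP-D3(BJ)/def2-SVP, 7.4 kcal/mol at B3LYP-D3(BJ)/def2-TZVP: this step's barrier moves by -1.3 kcal/mol between the two. The class's own record, 326 steps computed alike: a median move of -1.7 kcal/mol, eight of ten from -2.0 kcal/mol to -1.2 kcal/mol: this step lies inside that span. For a next step of this class computed alike: add the class's median to the barrier at B3LYP-D3(BJ)/def2-SVP and allow for 0.5 kcal/mol: so near the sum came to the barrier at B3LYP-D3(BJ)/def2-TZVP in eight of ten or more of these steps. On this step itself 8.7 kcal/mol with the median added gives 7.0 kcal/mol, 0.4 kcal/mol from the 7.4 kcal/mol at B3LYP-D3(BJ)/def2-TZVP: within that allowance.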